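Question: which bonds change in `CC(=O)[N-:1][N+:5](C)=[CH2:2].c1coc([C:4]#[CH:3])c1>>CC(=O)[N:1]1[N:5](C)[CH2:2][CH:3]=[C:4]1c1ccco1`, and how high is the barrier of this step?

In the azomethine imine `CC(=O)[N-:1][N+:5](C)=[CH2:2]`, N1 carries an acetyl group and the formal negative charge. N1 is bonded to N5, which carries a methyl group and the formal positive charge and is double-bonded to the methylene carbon C2. In the alkyne `c1coc([C:4]#[CH:3])c1`, the terminal carbon C3 bears one hydrogen, and the internal carbon C4 bears a furan ring, attached through the ring carbon next to the ring oxygen. The step drawn here, read from left to right, is a 1,3-dipolar cycloaddition of an azomethine imine to an alkyne.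

Two bonds form: C2-C3 joins the methylene carbon to the terminal alkyne carbon, and N1-C4 joins the acetyl-bearing nitrogen to the alkyne carbon that carries the furan ring. C2-N5 drops to a single bond, and C3-C4 drops to a double bond. The product has a new five-membered ring of N1, N5, C2, C3 and C4 and carries no formal charge; C4 now bears N1 and the furan ring, and C3 bears C2 and one hydrogen.

In the steps of this class two molecules meet at the saddle point; either barrier is a height above the separated molecules; energies, harmonic frequencies and geometries are from B3LYP-D3(BJ)/def2-SVP, each gas ideal, 1 atm, 298.15 K. From electronic to Gibbs free energy a barrier adds three changes: zero-point energy, thermal enthalpy, and entropy times minus the temperature. This step's barrier: 5.4 kcal/mol in electronic energy, 18.9 kcal/mol in free energy; the correction is +13.5 kcal/mol. The entropy term alone comes to +13.1 kcal/mol: at the saddle point two molecules move as one unit, and free motion has turned into vibration. 392 steps counted for the class: a median correction of +13.9 kcal/mol, four in five between +12.7 kcal/mol and +15.4 kcal/mol; this step's correction lies inside that range. The rule to carry over: electronic barrier plus 13.9 kcal/mol gives the barrier in free energy, within 1.5 kcal/mol for at least four in five counted steps. On this step the rule predicts 19.3 kcal/mol, the calculation finds 18.9 kcal/mol, 0.4 kcal/mol away, inside the margin.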